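Look at the step on the board today: `C[C:4](=O)[O:6]/[C:1](C)=[N:7]/C1CCCC1>>C[C:4](=O)[N:7](C1CCCC1)[C:1](C)=[O:6]`. The forecaster thought at once of an acetyl group moving from oxygen to nitrogen. As drawn, from left to right, this step is a Mumm rearrangement.

What can you read off the drawing yourself? On the left, O6 carries the acetyl group through C4. C1 carries a methyl group and a double bond to N7, and N7 bears the cyclopentyl ring. On the right, N7 holds both carbonyl carbons. So N7-C4 forms and O6-C4 breaks, while C1-O6 rises to a double bond and C1-N7 drops to a single bond.

How would you reason from here, with only these structures in hand? The forecaster pictured the lone pair of N7 adding to C4 as O6-C4 gives way. It reasoned that N7 and C4, held across C1 and O6, could manage this in a single concerted step. The forecaster reasoned that the geometry at the imine double bond would already place that lone pair close to C4.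

And the height of the barrier? The forecaster argued that a ring through N7, C1, O6 and C4 would pinch the angles at C4 and C1, and that both bonds would have to be partly made at once. It expected a strong driving force toward the two amide-type groups of the product. The forecaster assumed that the cyclopentyl group would bring no electronic complication. The forecaster thought that the methyl groups on C1 and C4 would slow the attack on C4 only mildly. From all this, the forecaster concluded with one figure for the barrier.

What about the two bonds at the saddle point? The forecaster reasoned that both would be stretched beyond a normal single bond and roughly equal in length. It also expected N7-C4 to be slightly the longer of the pair, with nitrogen the larger atom and the attack still under way. The forecaster judged that the ring would hold the structure near the midpoint despite the driving force, and that the transition state would be central.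

Now you can turn to the calculation. The level is ωB97M-V/def2-TZVP//B3LYP-D3(BJ)/def2-SVP in the gas phase and the energies are given in electronic energy, unless something else is named; a barrier is counted from the reactant at its lowest located minimum. How high is the climb? On the geometries optimised at B3LYP-D3(BJ)/def2-SVP, the saddle point's and those of the minima on both sides, the barrier in electronic energy above the reactant at its lowest located minimum in the gas phase comes to 16.5 kcal/mol at B3LYP-D3(BJ)/def2-SVP, 17.3 kcal/mol at B3LYP-D3(BJ)/def2-TZVP, 20.0 kcal/mol at M06-2X/6-311+G(d,p), 17.5 kcal/mol at ωB97X-D/def2-SVP and 18.6 kcal/mol at ωB97M-V/def2-TZVP. The blind forecast of 29.0 kcal/mol for the barrier in electronic energy above the reactant at its lowest located minimum at ωB97M-V/def2-TZVP//B3LYP-D3(BJ)/def2-SVP in the gas phase was 10.4 kcal/mol too high. Over the whole step, the two sides are separated by a reaction energy of -13.4 kcal/mol in electronic energy between the separate, relaxed molecules of the two sides at ωB97M-V/def2-TZVP//B3LYP-D3(BJ)/def2-SVP in the gas phase.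

Next, the geometry. The new bond finishes as N7-C4 at 1.42 Å at the product end of the path. The optimised saddle point has N7-C4 at 1.89 Å at the transition state. The forecast of 1.85 Å for N7-C4 was 0.04 Å too short, which counts as a hit.

Now the breaking bond. The path opens with O6-C4 at 1.38 Å at the reactant end of the path. The saddle point has O6-C4 at 1.73 Å at the transition state. The forecast of 1.80 Å for O6-C4 was 0.07 Å too long, which counts as a hit.

What carries you over the saddle? The transition state has a single imaginary frequency of 349i cm-1. Of the stretching of the two forming and breaking bonds in the imaginary mode, N7-C4 makes up 43%. Of the stretching of the two forming and breaking bonds in the imaginary mode, O6-C4 makes up 57%.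

Where do the electrons stand on the way across? The charges are IAO charges and the bond orders are of Wiberg's kind, in the IAO basis, at B3LYP-D3(BJ)/def2-SVP. For the atom that departs from C4, set a charge of -0.33 e on O6 at the reactant end of the path beside a charge of -0.43 e on O6 at the transition state. For the incoming atom, compare a charge of -0.34 e on N7 at the reactant end of the path with a charge of -0.29 e on N7 at the transition state.

How far have the bonds come? The saddle point carries N7-C4 with a bond order of 0.44 and O6-C4 with a bond order of 0.51. Around C1 you find C1-O6 with a bond order of 1.27 and C1-N7 with a bond order of 1.57. N7-C4 has covered 40% of the way to its product bond order. O6-C4 has covered 48% of the way to its product bond order. On average the two forming and breaking bonds stand at 44% of their change in bond order. The blind forecast that the transition state would be central holds: the transition state is central.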